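How high is the barrier to the step below? Its reactants and products, with the reacting atoms labelled, are `C1N(c2ccccc2N(C2CC2)C1)C(=O)[C@H]1[N:3](Cc2c(Cl)ccc(c2)C2CC2)CSC1.C([CH2:1][Br:4])=C>>C=C[CH2:1][N@@+:3]1(Cc2cc(C3CC3)ccc2Cl)CSC[C@H]1C(=O)N1CCN(C2CC2)c2ccccc21.[Br-:4]`. In kind, the step is a halide displacement at carbon by a tertiary amine.

On the left, N3 belongs to a five-membered ring that also holds sulfur, and it has three carbon neighbours: two ring carbons and a methylene group attached to a benzene ring that carries chlorine and a cyclopropyl group. The ring carbon next to N3 bears the amide carbonyl, whose nitrogen belongs to a six-membered ring fused to a benzene ring, with a cyclopropyl group on that ring's second nitrogen. In the allyl bromide, C1 carries Br4 and the vinyl group. On the right, N3 has four carbon neighbours and a formal positive charge, and Br4 stands as bromide. N3-C1 forms and C1-Br4 breaks in the same step.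

In this discussion, GFN2-xTB provided both the charges and the Wiberg bond orders. Several questions are open. How long are the two changing bonds at the saddle point, and how far has each changed there? Which partner gives up charge?

Two reference lengths frame the first question: C1-Br4 at 1.97 Å at the reactant end of the path and N3-C1 at 1.53 Å at the path's end. Against these stand N3-C1 at 1.99 Å and C1-Br4 at 2.62 Å in the transition state, with N3-C1-Br4 at 161° in the transition structure. The changing bonds show a bond order of 0.34 for N3-C1 at the saddle and a bond order of 0.43 for C1-Br4.

As for the flow of charge, the substrate has given up charge at the transition state, and the allyl bromide has taken up charge at the transition state.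

The height of the step remains. Here, barriers start from the complex of both partners, in gas-phase free energy (298 K and 1 atm, Grimme's treatment of low modes), where nothing else is named. The neural network potential OrbMol v2 yielded structures and energies. The calculation arrives at a barrier that comes to 35.2 kcal/mol. The barrier comes from one initial conformer. The potential was trained to match ωB97M-V/def2-TZVPD.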